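Student: How high is the barrier when the ketene takes both the amino group and the hydroxyl hydrogen from the hemiaminal, and what does the transition state look like?

Tutor: Let us start where a forecaster started who saw only the drawn structures. The forecaster pictured a ring of six atoms in which nitrogen and hydrogen would pass to the ketene in one sweep. The forecaster reasoned that the central ketene carbon should accept the nitrogen readily and that the terminal carbon should accept the hydrogen readily. It reasoned that an amide and a conjugated aldehyde as products should help the step along. Against this the forecaster argued that giving up a carbon-nitrogen single bond would be costly. It thought that a hydrogen moving onto carbon would need much stretching before the new bond is felt. From these two sides the forecaster concluded that the barrier should lie between that of a plain amine addition to a ketene and that of an unassisted fragmentation. For the geometry, the forecaster expected the hydrogen roughly midway between its two partners. It expected the carbon-nitrogen bond of the hemiaminal to be stretched considerably as the nitrogen lone pair engaged the ketene carbon. The forecaster judged that every bond change would be roughly midway, and it guessed a central transition state.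

Now the structures themselves, with names to hold on to: partner A is `C=C(C)[CH:2]([NH2:7])[OH:10]`, which bears C2, N7, H10 and O10, and partner B is `[CH2:3]=[C:6]=[O:5]`, which bears C3, O5 and C6. The whole step is `[O:5]=[C:6]=[CH2:3].C=C(C)[CH:2]([OH:10])[NH2:7]>>C=C(C)[CH:2]=[O:10].[CH3:3][C:6](=[O:5])[NH2:7]`. As drawn, C6-N7 forms and C3-H10 forms, while H10-O10 breaks and N7-C2 breaks. The atoms O10, H10, C3, C6, N7 and C2 make up the ring, and O5 stands outside it.

Take the geometry of the saddle point next, starting with the hydrogen on its way to carbon. The optimised structure has C3-H10 measuring 1.48 Å at the transition state, against C3-H10 measuring 1.10 Å at the product end of the path. The blind forecast of 1.45 Å for C3-H10 at the transition state was 0.03 Å too short, which counts as a hit. On the other side of that hydrogen the structure shows H10-O10 measuring 1.19 Å. Turn then to the bond that lets the nitrogen go. It starts as N7-C2 measuring 1.47 Å at the reactant end of the path, and the saddle point has N7-C2 measuring 1.71 Å at the transition state. For this bond, the forecast of 1.95 Å for N7-C2 was 0.24 Å too long.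

The height of the saddle point comes next, and it needs a convention: energies are given in electronic energy at ωB97M-V/def2-TZVP//B3LYP-D3(BJ)/def2-SVP in the gas phase, unless something else is named, and a barrier is counted from the separated molecules. In the calculation, on the geometries optimised at B3LYP-D3(BJ)/def2-SVP, the saddle point's and those of the minima on both sides, the barrier in electronic energy above the separated molecules in the gas phase comes to 2.5 kcal/mol at B3LYP-D3(BJ)/def2-SVP, 11.0 kcal/mol at M06-2X/def2-TZVP and 11.2 kcal/mol at ωB97M-V/def2-TZVP. On the height, then: the blind forecast of 27.0 kcal/mol for the barrier in electronic energy above the separated molecules at ωB97M-V/def2-TZVP//B3LYP-D3(BJ)/def2-SVP in the gas phase was 15.8 kcal/mol too high.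

What remains is how far the bonds have come, and here bond orders are Wiberg bond orders in the IAO basis and charges are IAO charges, at B3LYP-D3(BJ)/def2-SVP. The new bond to nitrogen is one measure: C6-N7 stands at 68% of its change in bond order at the transition state. For the hydrogen, C3-H10 stands at 39% of its change in bond order, and H10-O10 stands at 43% of its change in bond order. The bond that releases the nitrogen completes the set: N7-C2 stands at 33% of its change in bond order. Against the guess that every bond change would be roughly midway, C6-N7 has come further and N7-C2 less far. Over the whole set, on average the four forming and breaking bonds stand at 46% of their change in bond order. As to the place of the saddle point on the path, the blind forecast that the transition state would be central holds: this is a central transition state.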